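What happens when these two molecules meet, and how high is the barrier?

Let us take it slowly and begin with the drawing: `C[CH:1]=[N+:4]=[N-:9].CN(C)C(=O)[CH:8]=[C:6](C)C>>CN(C)C(=O)[C@H:8]1[N:9]=[N:4][C@@H:1](C)[C:6]1(C)C`. Here partner A is `C[CH:1]=[N+:4]=[N-:9]`, which bears C1, N4 and N9, and partner B is `C[C:6](C)=[CH:8]C(=O)N(C)C`, which bears C6 and C8. On partner A, C1 carries a methyl group and a hydrogen and is bonded to N4, and N9 is the terminal nitrogen. On partner B, C6 and C8 are joined by a double bond. Two methyl groups sit on C6, while C8 carries a hydrogen and the dimethylamide group.

The step drawn here, read from left to right, is a 1,3-dipolar cycloaddition of a diazo compound to an alkene.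

Which bonds have to change? Two bonds form, C1-C6 and N9-C8. C1-N4 drops to a single bond, and C6-C8 drops to a single bond. The product as drawn has a ring of five atoms.

Now look at what the structures alone might lead you to think. One would expect C1 to attack C6 as the nucleophilic end of the dipole. The forecaster judged the dimethylamide group to be a moderate activator of the alkene. It reasoned that the two methyl groups on C6 would hinder C1 and would stretch that forming bond. The forecaster expected a barrier higher than on an unhindered acceptor for these reasons. It also expected C1-C6 to be further along than N9-C8 in bond order. The forecaster reasoned that a carbon-nitrogen bond would be shorter than a carbon-carbon bond and that a similar length would mean more progress for C1-C6.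

Now turn to the saddle point itself. The optimised structure has lengths of 2.17 Å for C1-C6 and 2.39 Å for N9-C8 at the transition state. The forecast of 2.28 Å for C1-C6 is 0.11 Å longer than the calculated value and counts as a hit. The forecast of 2.38 Å for N9-C8 is 0.01 Å shorter than the calculated value and counts as a hit. In the finished ring the calculation has C1-C6 at 1.56 Å at the product end of the path and N9-C8 at 1.50 Å.

How far has each bond come? We need a measure for that question. By bond order is meant the Wiberg bond order in the IAO basis, by charge the IAO charge, at B3LYP-D3(BJ)/def2-SVP. The saddle point carries C1-C6 with a bond order of 0.39 at the transition state and N9-C8 with a bond order of 0.24. The same structure has C1-N4 with a bond order of 1.24 and C6-C8 with a bond order of 1.45. C1-C6 has made 41% of its change in bond order, and N9-C8 has made 25% of its change in bond order. The blind forecast that C1-C6 would be further along than N9-C8 at the transition state has the numbers leaning in its favour: they put C1-C6 ahead, though not by enough on every measure for a firm call. For the path as a whole, along the path the bonds change in one stage, and the transition state is early.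

We can come to the energies now. What follows is electronic energy at ωB97M-V/def2-TZVP on geometries from B3LYP-D3(BJ)/def2-SVP in the gas phase, with each barrier counted from the complex of the two partners, wherever nothing else is named. What does it cost to bend each partner into shape? The electronic distortion energy of partner A at B3LYP-D3(BJ)/def2-SVP in the gas phase, 17.4 kcal/mol, is larger than that of partner B, 13.0 kcal/mol. Against that cost stands an electronic interaction energy of -22.3 kcal/mol between the two distorted partners at the transition state at B3LYP-D3(BJ)/def2-SVP in the gas phase.

So how high is the climb? The calculation gives a barrier of 19.1 kcal/mol in electronic energy above the complex of the two partners at ωB97M-V/def2-TZVP//B3LYP-D3(BJ)/def2-SVP in the gas phase. The blind forecast of 19.0 kcal/mol for the barrier in electronic energy above the complex of the two partners at ωB97M-V/def2-TZVP//B3LYP-D3(BJ)/def2-SVP in the gas phase lies 0.1 kcal/mol under the calculated value and counts as a hit.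

Where does the step end? The path closes with a reaction energy that comes to -29.8 kcal/mol in electronic energy between the minima at the two ends of the path at ωB97M-V/def2-TZVP//B3LYP-D3(BJ)/def2-SVP in the gas phase.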